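`c1ccc([N-:5][N+:3]#[CH:4])cc1.COC[C:7]#[CH:1]>>COC[c:7]1[n:5](-c2ccccc2)[n:3][cH:4][cH:1]1`

`c1ccc([N-:5][N+:3]#[CH:4])cc1.C[C:7]#[CH:1]>>C[c:7]1[n:5](-c2ccccc2)[n:3][cH:4][cH:1]1`

Read from left to right, both reactions drawn here are of one class: each is a 1,3-dipolar cycloaddition of a nitrile imine to an alkyne.

Same in both the methoxymethyl member and the methyl member: the nitrile imine. It has a phenyl ring on N5, N5 is singly bonded to N3, and N3 is triply bonded to C4, which carries one hydrogen. As drawn, N5 has the formal negative charge and N3 the formal positive one. The partner in each reaction is a terminal alkyne, with C1 triply bonded to C7 and a hydrogen on C1.

Two bonds form in each reaction, C4-C1 and N5-C7, and no bond breaks. In a Kekulé drawing of the product, C1-C7 and C4-N3 are both double bonds.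

The one change is the group on C7, an atom that gains a new bond, N5-C7. The methoxymethyl member has a methylene on C7, then an ether oxygen, then a methyl end. The methyl member has a plain methyl on C7.

Each product is a pyrazole, a ring of five atoms: C7, N5, N3, C4 and C1. The phenyl stays on N5, the varied group stays on C7 next to it, C4 and C1 each keep a hydrogen, and N3 carries no substituent.

Every barrier below is computed at B3LYP-D3(BJ)/def2-SVP in the gas phase; the zero of both barriers is the separated molecules; no lower barrier is named where the two lie within 1.0 kcal/mol; both kinds of energy rest on the geometries computed at B3LYP-D3(BJ)/def2-SVP, and the harmonic frequencies are computed there too; 298.15 K and 1 atm, ideal gas, are the conditions of the free energies; two freely moving molecules have become one body at the saddle point, which trades translation and rotation for vibration, and the free energy counts this trade where the electronic energy does not.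

In electronic energy, the methoxymethyl member has a barrier of 2.9 kcal/mol and the methyl member one of 5.0 kcal/mol: the two lie 2.1 kcal/mol apart, and the methoxymethyl member has the lower barrier.

For the methoxymethyl member the barrier in free energy is 15.2 kcal/mol, for the methyl member it is 16.5 kcal/mol, a gap of 1.3 kcal/mol with the methoxymethyl member as the lower.

From electronic energy to free energy the methoxymethyl member's barrier moves by +12.3 kcal/mol and the methyl member's by +11.5 kcal/mol; the gap, the methyl member's barrier less the methoxymethyl member's, goes from +2.1 kcal/mol to +1.3 kcal/mol: a move of 0.8 kcal/mol.

Among 59 counted pairs that 82 reactions of the class form, barriers move by 12.1 kcal/mol in the median, gaps by 0.5 kcal/mol, each taken without its sign; in eight of ten pairs the gap moves by 0.8 kcal/mol at most; where the gap is called in electronic energy, in 28 pairs, the order holds in free energy in 20, turns in none and is too close to call in 8; the count takes in this pair too.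

Turning to a further pair of the class, what the gap is in electronic energy serves as the estimate in free energy, and eight of ten stay within 0.8 kcal/mol of that; a single barrier is another matter: its median move, 12.1 kcal/mol, is at least twice the gap's, 0.5 kcal/mol; these numbers leave aside how near the harmonic treatment comes to the truth.

Here the gap moves by 0.8 kcal/mol, which is within the allowance of 0.8 kcal/mol; the methoxymethyl member has the lower barrier in electronic energy and in free energy alike: the order holds.

How often such an estimate holds was counted on some computed cases of the class; for further cases it may hold less often.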